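`C[C:3]#[N+:6][S-:8].CO[CH:2]=[CH2:9]`

Two bonds have to be made, C3-C9 and S8-C2, and the drawn structures show none that breaks outright. Two further bonds change as drawn: C3-N6 goes from a triple to a double bond, and C9-C2 drops to a single bond. The whole reaction is `C[C:3]#[N+:6][S-:8].CO[CH:2]=[CH2:9]>>CO[C@H:2]1[S:8][N:6]=[C:3](C)[CH2:9]1`.

I take nothing here on trust, so the structures come first. One partner is `C[C:3]#[N+:6][S-:8]`, a chain of C3, N6 and S8 with a methyl group on C3, a formal positive charge on N6 and a formal negative charge on S8. The other is `CO[CH:2]=[CH2:9]`, with a methoxy group on C2 and a methylene end at C9. The two ends of the chain each take one of the carbons C2 and C9, and N6 takes no new partner. The product `CO[C@@H:2]1[CH2:9][C:3](C)=[N:6][S:8]1` holds a ring of five atoms. That ring runs C2, S8, N6, C3, C9, with the methoxy group still on C2 and the methyl group still on C3.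

A drawing tells which atoms must meet, and it stops there. It gives no height and no position. So what has to be known? How high is the barrier? Where on the path does the transition state lie? Does the path run in one stage or in several? At what point of the path is each new bond halfway through its change?

Any number needs its terms fixed. Barriers are counted from the complex of the two partners; unless something else is named they are given in electronic energy, in the gas phase, at B3LYP-D3(BJ)/def2-SVP. Bond orders are Wiberg bond orders in the IAO basis.

What is there to see between C3 and C9, and between S8 and C2, at the reactant end of the path? At 2% of the stretch of the path in which the bonds change the electronic energy at B3LYP-D3(BJ)/def2-SVP in the gas phase is 6.9 kcal/mol above the complex of the two partners, with C3-C9 at 2.61 Å (bond order 0.06), S8-C2 at 3.17 Å (0.05).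

Now to the top of the climb, and the plainest demand of all: how high is it? The saddle point of this path carries a barrier in electronic energy above the complex of the two partners at B3LYP-D3(BJ)/def2-SVP in the gas phase that comes to 10.7 kcal/mol. Beside it belongs a barrier in electronic energy above the complex of the two partners at ωB97M-V/def2-TZVP//B3LYP-D3(BJ)/def2-SVP in the gas phase that comes to 14.7 kcal/mol.

A height alone leaves the position open, so where does this saddle point stand? The transition state comes at 24% of the stretch of the path in which the bonds change. And how is that position to be graded? Judged by how far the bond changes have come, the transition state is early.

Does the path pause anywhere on its way to the ring? The path runs in one stage.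

That leaves the two new bonds, each to be checked on its own account. At what point does each reach the middle of its change? C3-C9 is half changed at 34% of the stretch of the path in which the bonds change, and S8-C2 is half changed at 51% of that stretch.

One more look is owed to the product side of the saddle point, where the ring is closing. What do the two new bonds look like there, and where does the energy stand? At 76% of the stretch of the path in which the bonds change the electronic energy at B3LYP-D3(BJ)/def2-SVP in the gas phase is 16.6 kcal/mol below the complex of the two partners, with C3-C9 at 1.55 Å (bond order 0.94), S8-C2 at 2.43 Å (0.67).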